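What has to be made and what has to be broken in `[H]/[N:1]=[CH:7]\N.C=N[CH:4]([NH2:3])[CH2:6]C>>[H]/[N:3]=[CH:4]/N=C.C[CH2:6][CH:7](N)[NH2:1]`? Two bonds form, C7-C6 and N1-H3, and two break, C6-C4 and H3-N3. The drawing allows a closer reading of each partner. In `[H]/[N:1]=[CH:7]\N`, C7 carries an amino group and is doubly bonded to N1, which bears one hydrogen. In `C=N[CH:4]([NH2:3])[CH2:6]C`, C4 carries three groups besides its hydrogen: the amino group that holds N3 and H3, the ethyl group attached through C6, and a nitrogen that is doubly bonded to a methylene end. Two things therefore have to travel between the partners. C6 passes with its methyl group from C4 to C7, and H3 passes from N3 to N1. C4-N3 rises to a double bond, as `[H]/[N:3]=[CH:4]/N=C` shows, and C7-N1 drops to a single bond, as `C[CH2:6][CH:7](N)[NH2:1]` shows. The reacting atoms C7, C6, C4, N3, H3 and N1 form a ring of six atoms at the transition state.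

That much the drawing settles, and a sceptic stops there. What has to be known next cannot be read off any drawing. Where along the path does the transition state lie? How high is it? Do the bonds change together or one after the other?

Any answer needs its terms fixed. For energies, barriers are counted from the complex of the two partners; unless something else is named they are given in electronic energy, in the gas phase, at B3LYP-D3(BJ)/def2-SVP. For the state of a bond, by bond order is meant the Wiberg bond order in the IAO basis, by charge the IAO charge.

The atoms to watch are the two in transit, H3 and C6. Where do they stand on the rising side of the path? 24% into the stretch of the path in which the bonds change, the electronic energy at B3LYP-D3(BJ)/def2-SVP in the gas phase stands at 44.3 kcal/mol above the complex of the two partners; C7-C6 is 2.74 Å long (bond order 0.02), N1-H3 is 1.67 Å long (0.14), C6-C4 is 2.12 Å long (0.72), H3-N3 is 1.03 Å long (0.77).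

The next thing to look at is the summit. Where in the stretch does it sit? The transition state lies at 52% of the stretch of the path in which the bonds change, and judged by how far the bond changes have come, the transition state is late. And how high is it? The calculation finds a barrier of 70.2 kcal/mol in electronic energy above the complex of the two partners at B3LYP-D3(BJ)/def2-SVP in the gas phase. Beside it stands a barrier of 80.9 kcal/mol in electronic energy above the complex of the two partners at ωB97M-V/def2-TZVP//B3LYP-D3(BJ)/def2-SVP in the gas phase.

A height alone leaves the atoms out of view, so the four changing bonds need inspecting at that summit. How do they stand there? 52% into the stretch of the path in which the bonds change, the electronic energy at B3LYP-D3(BJ)/def2-SVP in the gas phase stands at 70.2 kcal/mol above the complex of the two partners; C7-C6 is 2.54 Å long (bond order 0.24), N1-H3 is 1.09 Å long (0.68), C6-C4 is 2.46 Å long (0.29), H3-N3 is 1.58 Å long (0.22).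

One point on the path cannot answer the question of sequence, so the whole stretch has to be asked. Is there any intermediate to reckon with? The path runs in one stage. Do the two bonds at H3 move as a pair? Along the path H3-N3 and N1-H3 change together. And how does the new carbon-carbon bond compare with the others? Along the path N1-H3 changes before C7-C6, and along the path C7-C6 lags behind C6-C4. Where are the marks on the stretch for these two carbon bonds? C6-C4 is half changed at 41% of the stretch of the path in which the bonds change, and C7-C6 is half changed at 67% of that stretch.

One more look is due, past the summit. How long is C7-C6 there, and what remains of C6-C4? 99% into the stretch of the path in which the bonds change, the electronic energy at B3LYP-D3(BJ)/def2-SVP in the gas phase stands at 38.2 kcal/mol above the complex of the two partners; C7-C6 is 1.78 Å long (bond order 0.88), N1-H3 is 1.02 Å long (0.84), C6-C4 is 2.84 Å long (0.01), H3-N3 is 1.84 Å long (0.08).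

At 99% of that stretch the path is not yet at its end: the energy there lies 28.4 kcal/mol above the minimum at the product end of the path. The computed balance is a reaction energy in electronic energy between the minima at the two ends of the path at B3LYP-D3(BJ)/def2-SVP in the gas phase that comes to 9.8 kcal/mol.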